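`C/[C:3](O)=[CH:5]\N[C:1](=O)[OH:7]`

The ring of atoms in which the bonds change holds four atoms at the saddle point, C1, C5, C3 and O7, in the step `C/[C:3](O)=[CH:5]\N[C:1](=O)[OH:7]>>C[C:3](O)([OH:7])[C@@H:5]1N[C:1]1=O`. In this step, as in every member of its class, a carbon-carbon bond forms, a carbon-oxygen bond forms, a carbon-oxygen bond breaks and a carbon-carbon double bond becomes a single bond; the members are steps that start from one molecule, all from a public data set and recomputed here. The sorting looks at the changing bonds and at which of them share an atom, at nothing beyond in the molecule; the members hold up to 10 non-hydrogen atoms. The reactant is a single open-chain molecule, an enol joined through its nitrogen to a carbamic acid. C3 carries a methyl group and a hydroxyl group and is double-bonded to C5. C5 carries one hydrogen and the nitrogen. The nitrogen bears one hydrogen and links to C1, the carbon of the acid group, which holds a carbonyl oxygen and the hydroxyl oxygen O7. In the step, the C1-O7 bond breaks and the new C3-O7 bond forms, with O7 still bearing its hydrogen. The C3-C5 bond drops to a single bond. The new C1-C5 bond closes a three-membered ring of C1, C5 and the nitrogen, a lactam with its carbonyl group on C1. Outside that ring, C3 now bears two hydroxyl groups and the methyl group. C5 now bears C3, C1, the nitrogen and one hydrogen, and is a stereocentre. The two barriers told here count from the minimum at the reactant end of the path; in this class one molecule passes through the saddle point; all at B3LYP-D3(BJ)/def2-SVP in the gas phase, the geometries and harmonic frequencies too. A barrier with zero-point energy is the electronic barrier plus the change in the energy that vibrations retain at absolute zero. In electronic energy the barrier is 85.7 kcal/mol, with zero-point energy 83.8 kcal/mol: this step's correction comes to -1.9 kcal/mol. 120 steps counted for the class: a median correction of -2.5 kcal/mol, four in five between -3.4 kcal/mol and -1.7 kcal/mol; this step's correction lies inside that range. With 2.5 kcal/mol taken off, the electronic barrier met the barrier with zero-point energy within 0.9 kcal/mol in at least four of five counted steps; the same serves for a further step of the class. What the median correction gives here, 83.2 kcal/mol, misses the computed 83.8 kcal/mol by 0.6 kcal/mol: inside the margin.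

How often such an estimate holds was counted on some computed cases of the class; for further cases it may hold less often.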